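Which bonds, named by their atom labels, have to be made and broken? Read them off the reaction as drawn: `CCC[C:4](=[C:1]=[O:2])[C:8](C)=[O:3].CO[C:9]#[CH:5]>>CCC[c:4]1[c:1](=[O:2])[cH:5][c:9](OC)[o:3][c:8]1C`. As drawn, from left to right, this step is a [4+2] cycloaddition of an alpha-oxoketene with an alkyne to a 4H-pyran-4-one.

Start with the left-hand molecule, `CCC[C:4](=[C:1]=[O:2])[C:8](C)=[O:3]`. C4 carries a propyl chain, a double bond to C1 and a single bond to C8. C1 is the ketene carbon, with O2 double-bonded to it. C8 carries a methyl group and O3 as its carbonyl oxygen. Read along the chain O3, C8, C4, C1 and you meet a double bond, a single bond and a double bond. What is the partner? It is `CO[C:9]#[CH:5]`, a terminal alkyne: C5 bears one hydrogen, C9 bears a methoxy group, and a triple bond joins the two.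

Which atoms have to meet? O3 meets C9, and C1 meets C5. Two bonds form, then: O3-C9 and C1-C5. Is any bond cut outright? No, as drawn the other changes are all changes of bond order. O3-C8 drops to a single bond, and C4-C1 drops to a single bond. C8-C4 rises to a double bond. C9-C5 passes from a triple to a double bond.

What is new in the product? A six-membered ring, with four ring atoms from the oxoketene, O3, C8, C4 and C1, and two from the alkyne, C9 and C5. O3 is now the ring oxygen, bonded to C8 and C9. C1 bears O2 as the ring's carbonyl oxygen and is bonded to C5, which keeps its hydrogen. C9 keeps its methoxy group, C8 its methyl group and C4 its propyl chain.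

Counted from the separated molecules; in this class two molecules meet at the saddle point; all at B3LYP-D3(BJ)/def2-SVP in the gas phase, the geometries and harmonic frequencies too. Added here is the change in zero-point energy, the energy that a molecule's vibrations keep even at absolute zero. A correction of +1.0 kcal/mol leads from 7.2 kcal/mol in electronic energy to 8.2 kcal/mol with zero-point energy. In the 239 reactions counted for this class the median correction is +1.0 kcal/mol, four in five from +0.7 kcal/mol to +1.3 kcal/mol. Among these reactions a correction of +1.0 kcal/mol brought the electronic barrier to the one with zero-point energy, within a margin of 0.3 kcal/mol, in at least four cases in five. Here: 8.2 kcal/mol by the sum, 8.2 kcal/mol by the calculation: 0.0 kcal/mol apart, inside the margin.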